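`C=C[C:9]#[N+:1][O-:6].COC(=O)[C:4](F)=[CH2:2]`

Let us put the bonds on the board. C9-C4 forms and O6-C2 forms; those are the two new bonds. In turn C9-N1 drops to a double bond, and C4-C2 drops to a single bond.

The two molecules are `C=C[C:9]#[N+:1][O-:6]` and `COC(=O)[C:4](F)=[CH2:2]`. In one of them C9 carries a vinyl group and is joined to N1, which bears the formal positive charge, and N1 is joined to O6, which bears the negative one. In the other, C4 carries the fluorine and the methyl ester group, and C2 is the methylene end. We join C9 to C4 and O6 to C2, and we arrive at `C=C[C:9]1=[N:1][O:6][CH2:2][C@:4]1(F)C(=O)OC`. At the saddle point the reacting atoms C9, N1, O6, C2 and C4 form a ring of five atoms, and the ester carbonyl group is s-cis to the reacting C4-C2 double bond.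

The saddle point and the minima on both sides of it are optimised at B3LYP-D3(BJ)/def2-SVP; each other level is a single point on those geometries. Before any energy goes on the board, we fix our convention: barriers are counted from the separated molecules; unless something else is named they are given in electronic energy, in the gas phase, at B3LYP-D3(BJ)/def2-SVP.

What do we want to know? How high is the barrier of this step, and how far does the number differ when we hand these structures to the other two levels?

We take the shifts before the barriers, one level after another. For the M06-2X single points, set against B3LYP-D3(BJ)/def2-SVP, M06-2X/6-31G(d)//B3LYP-D3(BJ)/def2-SVP raises the barrier, counted from the separated molecules, by 3.5 kcal/mol, both in electronic energy in the gas phase. Then the triple-zeta single points: set against B3LYP-D3(BJ)/def2-SVP, ωB97M-V/def2-TZVP//B3LYP-D3(BJ)/def2-SVP raises the barrier, counted from the separated molecules, by 4.9 kcal/mol, both in electronic energy in the gas phase.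

Now we write the barriers themselves beside the shifts, keeping our order of levels. The barrier in electronic energy above the separated molecules in the gas phase, always with the saddle point and the minima on both sides as optimised at B3LYP-D3(BJ)/def2-SVP, comes to 9.0 kcal/mol at B3LYP-D3(BJ)/def2-SVP, 12.4 kcal/mol at M06-2X/6-31G(d) and 13.9 kcal/mol at ωB97M-V/def2-TZVP.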